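`CCC[C:8]1=[C:7](C(F)(F)F)[C@H:2]2CC[C@@H:1]1[C:6]2=[O:3]`

How high is the barrier for this step, and what exactly is that number counted from?

Let us start with the bonds, C2-C6 and C1-C6, the two that have to break in `CCC[C:8]1=[C:7](C(F)(F)F)[C@H:2]2CC[C@@H:1]1[C:6]2=[O:3]>>CCC[C:8]1=[CH:1]CC[CH:2]=[C:7]1C(F)(F)F.[C-:6]#[O+:3]`. Read the left side slowly. The molecule holds a six-membered carbon ring, bridged across by a carbonyl group. C6 carries O3 and is bonded to both C1 and C2. C8 is bonded to C1, C7 to C2, and C7 and C8 share the drawn double bond. The trifluoromethyl group stands on C7, the propyl chain on C8. On the right side, C6 and O3 are a molecule of their own, with C6-O3 raised from a double to a triple bond, and the ring remains with its double bonds moved: C7-C8 drops to a single bond, C2-C7 rises to a double bond and C8-C1 rises to a double bond. The step drawn here, read from left to right, is a cheletropic loss of carbon monoxide from a cyclic ketone to a diene.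

Now your question splits in two. Where does the count of the climb start? And with the structures held fixed, how far does its height depend on the level of theory? Both need one common setting to begin from. The setting, unless another is named: electronic energy, ωB97M-V/def2-TZVP//B3LYP-D3(BJ)/def2-SVP, the gas phase, with a barrier measured from the reactant at its lowest located minimum. For the saddle point of this step, the calculation finds a 38.6 kcal/mol barrier at ωB97M-V/def2-TZVP//B3LYP-D3(BJ)/def2-SVP in the gas phase, in electronic energy, above the reactant at its lowest located minimum.

Now walk along the path from the saddle point toward the reactant side. It ends in a minimum, and that minimum is a starting point of its own. The same saddle point has a 38.1 kcal/mol barrier at ωB97M-V/def2-TZVP//B3LYP-D3(BJ)/def2-SVP in the gas phase, in electronic energy, above the minimum at the reactant end of the path.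

Next, hold the geometries still and change only the way the energy is evaluated. One set of structures, the saddle point and the minima on both sides as optimised at B3LYP-D3(BJ)/def2-SVP, gives a barrier in electronic energy above the reactant at its lowest located minimum in the gas phase of 35.7 kcal/mol at B3LYP-D3(BJ)/def2-SVP, 34.1 kcal/mol at B3LYP-D3(BJ)/6-31G(d), 42.6 kcal/mol at PBE0-D3(BJ)/def2-SVP, 41.2 kcal/mol at ωB97X-D/def2-TZVP and 38.6 kcal/mol at ωB97M-V/def2-TZVP. The level of the geometries can serve as the yardstick for the shifts. Start with the one that keeps the functional and swaps the basis set. With B3LYP-D3(BJ)/def2-SVP as the reference, B3LYP-D3(BJ)/6-31G(d)//B3LYP-D3(BJ)/def2-SVP gives a barrier, counted from the reactant at its lowest located minimum, that is 1.6 kcal/mol lower, in electronic energy in the gas phase. Now swap the functional and keep the basis set. With B3LYP-D3(BJ)/def2-SVP as the reference, PBE0-D3(BJ)/def2-SVP//B3LYP-D3(BJ)/def2-SVP gives a barrier, counted from the reactant at its lowest located minimum, that is 6.9 kcal/mol higher, in electronic energy in the gas phase. Change both, and with B3LYP-D3(BJ)/def2-SVP as the reference, ωB97X-D/def2-TZVP//B3LYP-D3(BJ)/def2-SVP gives a barrier, counted from the reactant at its lowest located minimum, that is 5.5 kcal/mol higher, in electronic energy in the gas phase.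

Last, where does the step lead? It ends at the diene `CCCC1=CCCC=C1C(F)(F)F` and carbon monoxide, `[C-]#[O+]`. The step has a reaction energy of 7.8 kcal/mol at B3LYP-D3(BJ)/def2-SVP in the gas phase, in electronic energy, between the minima at the two ends of the path. It also has a reaction energy of 5.9 kcal/mol at ωB97M-V/def2-TZVP//B3LYP-D3(BJ)/def2-SVP in the gas phase, in electronic energy, between the minima at the two ends of the path.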